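Trace the step `O=[N+]([O-])c1ccc([C:2]2=[CH:7][C:8](=O)[CH2:5]2)cc1>>O=[N+]([O-])c1ccc([C:2]([CH:7]=[C:8]=O)=[CH2:5])cc1` along its path, and state where its transition state lies and how high its barrier is.

At the reactant end of the path the molecule on the left of the arrow holds a ring of four atoms: C2, C7, C8 and C5. C2 carries the nitrophenyl group and is joined to C7 by the double bond of the ring. C7 bears one hydrogen. C8 is the carbonyl carbon of the ring, with its oxygen doubly bonded to it. C5 is a methylene group that links C8 back to C2, and it closes the ring through two single bonds, C8-C5 and C2-C5. The bond from C8 to C7 is drawn single here as well.

On the right of the arrow the ring is gone. C8-C5 breaks. C8-C7 rises to a double bond, so C8 now carries double bonds to C7 and to its oxygen. C2-C5 rises to a double bond, so C5 stands as a methylene end on C2. C7-C2 drops to a single bond. The nitrophenyl group remains on C2 and is drawn alike on both sides.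

As drawn, from left to right, this step is an electrocyclic ring opening of a cyclobutenone to a vinylketene.

Barriers are counted from the minimum at the reactant end of the path; unless something else is named they are given in electronic energy, in the gas phase, at B3LYP-D3(BJ)/def2-SVP. Further, by bond order is meant the Wiberg bond order in the IAO basis. The bond to watch along the way is C8-C5, the one that breaks.

How long is C8-C5 at a point on the climb, and how much energy does that point cost? Once 26% of the stretch of the path in which the bonds change lies behind, the electronic energy at B3LYP-D3(BJ)/def2-SVP in the gas phase has come to 17.2 kcal/mol above the minimum at the reactant end of the path; C8-C5 measures 1.86 Å (bond order 0.73).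

At what position does C8-C5 reach the midpoint of its change? C8-C5 has made half of its change by 51% of the stretch of the path in which the bonds change.

Where does the transition state lie? The transition state comes at 55% of that stretch. Judged by how far the bond change has come at the transition state, 56% (under 40% early, over 60% late), the transition state is central; the per cent of the stretch says where it lies on the way, which is another measure.

How high does the transition state stand? The calculation finds a barrier of 25.2 kcal/mol at B3LYP-D3(BJ)/def2-SVP in the gas phase, in electronic energy, above the minimum at the reactant end of the path, and beside it stands a barrier of 27.6 kcal/mol at ωB97M-V/def2-TZVP//B3LYP-D3(BJ)/def2-SVP in the gas phase, in electronic energy, above the minimum at the reactant end of the path. The path has a single stage.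

On the descent, the bond to look at is again C8-C5. Once 96% of the stretch of the path in which the bonds change lies behind, the electronic energy at B3LYP-D3(BJ)/def2-SVP in the gas phase has come to 12.3 kcal/mol above the minimum at the reactant end of the path; C8-C5 measures 2.43 Å (bond order 0.11).

From the point at 96% of that stretch the energy has 12.1 kcal/mol yet to fall to the minimum at the product end of the path. The step as a whole has a reaction energy of 0.2 kcal/mol at B3LYP-D3(BJ)/def2-SVP in the gas phase, in electronic energy, between the minima at the two ends of the path.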